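Let me read the drawing before anything else. The trifluoromethyl member is `C[B:6](C)[C@H:2]1[CH:4]=[CH:5][CH:3]=[C:9]1C(F)(F)F>>C[B:6](C)[C@@:9]1(C(F)(F)F)[CH:2]=[CH:4][CH:5]=[CH:3]1`, and the bromo member is `C[B:6](C)[C@H:2]1[CH:4]=[CH:5][CH:3]=[C:9]1Br>>C[B:6](C)[C@@:9]1(Br)[CH:2]=[CH:4][CH:5]=[CH:3]1`. Both reactants have a ring of five carbons. In each, a boron with two methyl groups sits on C2. C9 is the ring carbon that carries the varied group: trifluoromethyl in one member, bromine in the other. Nothing else differs.

Now I commit to the bonds. B6-C9 forms and B6-C2 breaks. C2-C4 rises to a double bond, and C3-C5 rises to a double bond. C9-C3 drops to a single bond, and C5-C4 drops to a single bond. The boron walks from C2 to its neighbour C9. The varied group therefore sits directly on an atom that gains a bond, and in the product it shares C9 with the boron.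

What should a group on that carbon do to the barrier? The forecaster pictured the boron bridging C2 and C9 in the transition state. The forecaster reasoned that the empty orbital on boron would draw electron density out of the ring and leave C9 with partial positive character. It reasoned that the lone pairs of bromine would ease that cost. It thought the trifluoromethyl group would offer no such donation and would make C9 a worse acceptor of the boron. It assumed that the trifluoromethyl group would take up more room beside the methyl groups on boron. Both effects were thought to point the same way. The forecaster concluded that the bromo member would have the lower barrier, and it guessed a definite gap.

What follows is electronic energy at ωB97M-V/def2-TZVP on geometries from B3LYP-D3(BJ)/def2-SVP in the gas phase wherever nothing else is named, with each barrier counted from the minimum at the reactant end of the path. The blind forecast that the bromo member would have the lower barrier does not hold: the barrier in electronic energy above the minimum at the reactant end of the path at ωB97M-V/def2-TZVP//B3LYP-D3(BJ)/def2-SVP in the gas phase for the bromo member, 9.0 kcal/mol, is higher than that for the trifluoromethyl member, 7.8 kcal/mol. Turning to the size of the gap, the blind forecast of 2.0 kcal/mol for the gap by which the bromo member would lie below the other, both barriers taken in electronic energy above the minimum at the reactant end of the path at ωB97M-V/def2-TZVP//B3LYP-D3(BJ)/def2-SVP in the gas phase, came out 3.2 kcal/mol too large. I write the change down once, from one member to the other. The barrier in electronic energy above the minimum at the reactant end of the path at ωB97M-V/def2-TZVP//B3LYP-D3(BJ)/def2-SVP in the gas phase of the trifluoromethyl member lies 1.2 kcal/mol below that of the bromo member.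

Now I look at each transition state. The group stands on C9. The bond to ask about is B6-C9, and beside it I put B6-C2. I start with the bromo member: B6-C9 at the transition state of the bromo member, 1.81 Å, and B6-C2, 1.81 Å, are about the same. I read the same pair in the other member: B6-C2 at the transition state of the trifluoromethyl member, 1.79 Å, is shorter than B6-C9, 1.83 Å.

Next I set the two members side by side. By bond order is meant the Wiberg bond order in the IAO basis, at B3LYP-D3(BJ)/def2-SVP. The two members are about the same in the B6-C9 distance, the B6-C2 distance, the mean share of their change in bond order that the two forming and breaking bonds have made and the synchronicity, all at the transition state. The transition state is central in both members.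

Where does the step end? In the calculation, the reaction energy in electronic energy between the minima at the two ends of the path at ωB97M-V/def2-TZVP//B3LYP-D3(BJ)/def2-SVP in the gas phase for the trifluoromethyl member, 1.6 kcal/mol, is lower than that for the bromo member, 2.7 kcal/mol.

One more pair of barriers closes my check. The bromo member shows a barrier of 9.7 kcal/mol in electronic energy above the minimum at the reactant end of the path at B3LYP-D3(BJ)/def2-SVP in the gas phase for the bromo member. The trifluoromethyl member shows a barrier of 8.5 kcal/mol in electronic energy above the minimum at the reactant end of the path at B3LYP-D3(BJ)/def2-SVP in the gas phase for the trifluoromethyl member.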